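Student: Which bonds change in this step, and what sits at the atoms involved?

Tutor: Begin with the groups on the left side of the drawing. In the alcohol `FC(F)[CH2:8][OH:3]`, C8 carries a difluoromethyl group, the hydroxyl oxygen O3 with its hydrogen H3, the named hydrogen H8 and one further hydrogen. In the imine `CC[N:5]=[C:4](C)C`, N5 carries an ethyl group and C4 carries two methyl groups, with a double bond between N5 and C4. The right side holds the aldehyde `FC(F)[CH:8]=[O:3]` and the amine `CC[NH:5][CH:4](C)C`. The step drawn here, read from left to right, is an uncatalysed transfer of two hydrogens from an alcohol to an imine. The new bonds on the product side are H8-C4 and H3-N5. H8-C8 and O3-H3 are gone. C8-O3 rises to a double bond, and C4-N5 drops to a single bond. H8 passes from one carbon to another, and H3 passes from oxygen to nitrogen. In the aldehyde, C8 bears the difluoromethyl group, O3 and one hydrogen. In the amine, N5 bears the ethyl group, the former H3 and C4, while C4 bears the two methyl groups, the former H8 and N5. By reaction energy is meant the difference between the separate, relaxed molecules of the two sides; all energies are electronic energies in the gas phase; both levels are run on one set of geometries, from B3LYP-D3(BJ)/def2-SVP. From B3LYP-D3(BJ)/def2-SVP to B3LYP-D3(BJ)/def2-TZVP this step's reaction energy goes from 4.3 kcal/mol to 5.3 kcal/mol, a shift of +1.0 kcal/mol. Within the class, over 188 counted steps, the same change of level shifts the reaction energy by +2.1 kcal/mol in the median, by +1.2 kcal/mol to +3.2 kcal/mol in eight of ten; not among those counted, this step lies under that span. For a further step in this class, the reaction energy at B3LYP-D3(BJ)/def2-TZVP is estimated as the one at B3LYP-D3(BJ)/def2-SVP plus 2.1 kcal/mol, with a margin of 1.1 kcal/mol, that span's farthest reach from its median; what the margin covers is the shift's spread among the counted steps, not the error of either level; a margin of more than half the median (1.1 kcal/mol on 2.1 kcal/mol) leaves the sign of the shift settled in eight cases of ten and its size open between +1.2 kcal/mol and +3.2 kcal/mol: what carries over is which way, not how far. This step by the rule: 4.3 kcal/mol plus 2.1 kcal/mol comes to 6.4 kcal/mol; the calculation at B3LYP-D3(BJ)/def2-TZVP has 5.3 kcal/mol; the difference, 1.1 kcal/mol, is inside the margin; the rule aside, only 1.0 kcal/mol separates the value at B3LYP-D3(BJ)/def2-SVP from the value at B3LYP-D3(BJ)/def2-TZVP: the estimate lies further off than that; since the margin is the span's longer side, a step beyond the end nearer the median can still lie inside it.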